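`C=C/[CH:8]=[CH:7]\[CH:2]=[CH:1]/[CH2:4]C(F)(F)F>>C=C[CH2:8]/[CH:7]=[CH:2]\[CH:1]=[CH:4]\C(F)(F)F`

`C=C/[CH:8]=[CH:7]\[CH:2]=[CH:1]/[CH2:4]F>>C=C[CH2:8]/[CH:7]=[CH:2]\[CH:1]=[CH:4]\F`

Each of the two reactions drawn here, read from left to right, is a [1,5]-sigmatropic hydrogen shift.

The single change between the two structures is the group on C4: the trifluoromethyl member carries a trifluoromethyl group there, the fluoro member a fluorine atom. Each reactant is an open-chain triene. A terminal vinyl group is joined to C8, C8 is double-bonded to C7, C7 is singly bonded to C2, C2 is double-bonded to C1, and C1 is singly bonded to C4, a saturated carbon that bears the varied group and two hydrogens, one of them H4. In both reactions H4-C4 breaks and H4-C8 forms, so the hydrogen passes from one end of the five-carbon stretch C4, C1, C2, C7, C8 to the other. C1-C2 drops to a single bond, C7-C8 drops to a single bond, C4-C1 rises to a double bond and C2-C7 rises to a double bond. The varied group sits directly on C4, the atom whose bond to H4 breaks. In each product C8 is a methylene carbon bearing the vinyl group, and a conjugated diene runs from C7 to C4, where C4 is now an alkene carbon that keeps the varied group and one hydrogen.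

Both kinds of energy rest on the geometries computed at B3LYP-D3(BJ)/def2-SVP, and the harmonic frequencies are computed there too; either member's barrier starts from the reactant at its lowest located minimum; a gap is called only where it is larger than 1.0 kcal/mol; the barriers are given at B3LYP-D3(BJ)/def2-SVP, in the gas phase, all of them; a zero-point-corrected energy holds the electronic energy and the zero-point energy of the harmonic vibrations.

In electronic energy, the trifluoromethyl member has a barrier of 40.3 kcal/mol and the fluoro member one of 37.2 kcal/mol; the fluoro member's is the lower by 3.1 kcal/mol.

The trifluoromethyl member comes to a barrier of 36.8 kcal/mol in the zero-point-corrected energy, the fluoro member to one of 33.8 kcal/mol: the two lie 3.0 kcal/mol apart, and the fluoro member has the lower barrier.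

The barriers move by -3.5 kcal/mol for the trifluoromethyl member and by -3.4 kcal/mol for the fluoro member between electronic energy and the zero-point-corrected energy; the gap between the two, counted as the fluoro member's barrier less the trifluoromethyl member's, changes from -3.1 kcal/mol to -3.0 kcal/mol, by 0.1 kcal/mol.

Taking the counted pairs of the class together, 146 pairs of 105 reactions, a single barrier moves by a median of 3.0 kcal/mol, the gap of a pair by a median of 0.1 kcal/mol, signs left aside; eight of ten gaps stay within 0.2 kcal/mol; 58 of the pairs have a gap that is called in electronic energy: in the zero-point-corrected energy the order is kept in 56 of these, turned round in none and too close to call in 2; this pair is among those counted.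

If a further pair of this class is in question, the estimate of the gap in the zero-point-corrected energy is the gap in electronic energy, to within 0.2 kcal/mol in eight cases of ten; the barriers themselves move at least twice as far: 3.0 kcal/mol in the median against 0.1 kcal/mol; what is counted is what the change of the kind of energy does to a pair's gap, not the error of the harmonic treatment.

The gap of this pair moves by 0.1 kcal/mol, which lies within the 0.2 kcal/mol that covers eight cases of ten; the order of the two holds, with the fluoro member the lower in electronic energy as in the zero-point-corrected energy.

How often such an estimate holds was counted on some computed cases of the class; for further cases it may hold less often.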